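Look at what sits on the reacting atoms in `Fc1cccc([C:6]#[CH:4])c1.C[B:8](C)[Cl:5]>>C[B:8](C)/[C:6](c1cccc(F)c1)=[CH:4]\[Cl:5]`. C6 carries the benzene ring, which has fluorine meta to the alkyne, and C4 at the open end of the alkyne carries a hydrogen. B8 carries two methyl groups and Cl5. What has to change? Two bonds form, C6-B8 and C4-Cl5, and one breaks, B8-Cl5, while C6-C4, drawn triple on the left, stands double on the right. The step drawn here, read from left to right, is a haloboration of an alkyne, boron and the halogen adding to one side over four centres.

Before any height can be trusted, two things have to be known. How high is the saddle point of this step, and how much of that number belongs to the level? The saddle point and the minima on both sides were optimised at B3LYP-D3(BJ)/def2-SVP, and each further level is a single point on those geometries. Energies are given in electronic energy at B3LYP-D3(BJ)/def2-SVP in the gas phase and a barrier is counted from the separated molecules, unless something else is named. The step itself has a 19.3 kcal/mol barrier above the separated molecules, in electronic energy at B3LYP-D3(BJ)/def2-SVP in the gas phase.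

What does a single point say about the same saddle point? The first one brings a 20.9 kcal/mol barrier above the separated molecules, in electronic energy at M06-2X/6-31G(d)//B3LYP-D3(BJ)/def2-SVP in the gas phase. Keep that functional and change the basis set, and the calculation has a 23.5 kcal/mol barrier above the separated molecules, in electronic energy at M06-2X/def2-TZVP//B3LYP-D3(BJ)/def2-SVP in the gas phase. A different functional on that basis set brings an 18.2 kcal/mol barrier above the separated molecules, in electronic energy at PBE0-D3(BJ)/def2-TZVP//B3LYP-D3(BJ)/def2-SVP in the gas phase. The last level to ask gives a 23.1 kcal/mol barrier above the separated molecules, in electronic energy at ωB97X-D/def2-TZVP//B3LYP-D3(BJ)/def2-SVP in the gas phase.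

And what of the two ends of the step, apart from the barrier? The geometry's own level has a -12.5 kcal/mol reaction energy between the separate, relaxed molecules of the two sides, in electronic energy at B3LYP-D3(BJ)/def2-SVP in the gas phase. The single points, in the same sequence, start with a -11.5 kcal/mol reaction energy between the separate, relaxed molecules of the two sides, in electronic energy at M06-2X/6-31G(d)//B3LYP-D3(BJ)/def2-SVP in the gas phase. Next stands a -8.3 kcal/mol reaction energy between the separate, relaxed molecules of the two sides, in electronic energy at M06-2X/def2-TZVP//B3LYP-D3(BJ)/def2-SVP in the gas phase. Then comes a -13.9 kcal/mol reaction energy between the separate, relaxed molecules of the two sides, in electronic energy at PBE0-D3(BJ)/def2-TZVP//B3LYP-D3(BJ)/def2-SVP in the gas phase. The sequence closes with a -10.8 kcal/mol reaction energy between the separate, relaxed molecules of the two sides, in electronic energy at ωB97X-D/def2-TZVP//B3LYP-D3(BJ)/def2-SVP in the gas phase.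

How far, then, does each barrier stand from the one found where the geometry was optimised? Take the levels once more in turn. Going from B3LYP-D3(BJ)/def2-SVP to M06-2X/6-31G(d)//B3LYP-D3(BJ)/def2-SVP, in electronic energy in the gas phase, raises the barrier, counted from the separated molecules, by 1.6 kcal/mol. With the other basis set, going from B3LYP-D3(BJ)/def2-SVP to M06-2X/def2-TZVP//B3LYP-D3(BJ)/def2-SVP, in electronic energy in the gas phase, raises the barrier, counted from the separated molecules, by 4.2 kcal/mol. Turning to the next functional, going from B3LYP-D3(BJ)/def2-SVP to PBE0-D3(BJ)/def2-TZVP//B3LYP-D3(BJ)/def2-SVP, in electronic energy in the gas phase, lowers the barrier, counted from the separated molecules, by 1.1 kcal/mol. And for the last of them, going from B3LYP-D3(BJ)/def2-SVP to ωB97X-D/def2-TZVP//B3LYP-D3(BJ)/def2-SVP, in electronic energy in the gas phase, raises the barrier, counted from the separated molecules, by 3.8 kcal/mol.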